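Find the ring of five atoms in which the bonds change, here in the step `N#CC[N:6]=[N+:9]=[N-:3].CC(C)O[CH:2]=[CH2:1]>>CC(C)O[C@H:2]1[N:6](CC#N)[N:9]=[N:3][CH2:1]1`. The step drawn here, read from left to right, is a 1,3-dipolar cycloaddition of an azide to an alkene. What are the two molecules on the left? `N#CC[N:6]=[N+:9]=[N-:3]` is the azide, a chain of three nitrogens, N6, N9 and N3, with a formal plus charge drawn on N9 and a formal minus charge on N3. `[CH2:1]=[CH:2]OC(C)C` is the alkene, a vinyl ether whose double bond joins C2 and C1. And on the right? One molecule stands there, `CC(C)O[C@@H:2]1[CH2:1][N:3]=[N:9][N:6]1CC#N`, a triazoline whose ring runs C2, N6, N9, N3, C1. Which bonds are new? Two bonds form, N6-C2 and N3-C1, and these close the ring. What is gone? N6-N9 drops to a single bond, C2-C1 drops to a single bond, and the two formal charges of the azide are gone as well. What sits at the reacting atoms? N6 carries the cyanomethyl group, C2 carries the isopropoxy group through its oxygen, and C1 is a methylene end. N3 and N9 carry no substituent. Which end meets which? The substituted nitrogen N6 bonds to the oxygen-bearing C2, and the terminal nitrogen N3 bonds to the methylene end C1. C2 is drawn as a stereocentre in the product. For both reaction energies the reactant side's energy is taken off the product side's: a difference between the separate, relaxed molecules of the two sides; geometries, harmonic frequencies and energies are all computed at B3LYP-D3(BJ)/def2-SVP in the gas phase; throughout this class two molecules become one. This step has an electronic reaction energy of -31.8 kcal/mol; with zero-point energy it stands at -28.0 kcal/mol: a correction of +3.8 kcal/mol. Zero-point energy is what vibrations hold even at absolute zero; where two molecules join, part of their translation and rotation turns into new vibrations, which add to the product side's zero-point energy. Taking every class together, over 22,029 computed steps in which two molecules become one, none larger than 28 non-hydrogen atoms, the median of the corrections is +4.5 kcal/mol and four in five fall between +3.4 kcal/mol and +5.6 kcal/mol; for a similar step of a class not counted here: add 4.5 kcal/mol to its electronic reaction energy; margin 1.1 kcal/mol. That margin comes from the classes counted, most of them cycloadditions, and holds less often outside them. Among 636 counted steps of this class the median correction is +4.0 kcal/mol; +3.6 kcal/mol to +4.5 kcal/mol holds four in five; the step told here stands inside that range. The finer rule puts the reaction energy with zero-point energy of a further step of the class at its electronic reaction energy plus 4.0 kcal/mol, margin 0.5 kcal/mol, as far as that range reaches from the median; such a margin covers the correction alone and says nothing of how accurate either reaction energy is. On this step the coarser rule gives -27.3 kcal/mol against -28.0 kcal/mol computed: 0.7 kcal/mol apart, inside the coarser rule's margin of 1.1 kcal/mol. By the class's median, -31.8 kcal/mol plus 4.0 kcal/mol, the estimate for this step is -27.8 kcal/mol: a gap of 0.2 kcal/mol to the computed -28.0 kcal/mol, inside the class's margin of 0.5 kcal/mol; on this step the class's rule is the closer of the two.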